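Start with the bonds that change, and keep your eye on three atoms in this step: `[Rh+2:1]<-1<-2<-3<-4([O:2]C(C(C)(C)C)=[O:5])(<-[c]5([c]1([c]2([c]4([c-]53C)C)C)C)C)<-[n:3]1c(-c2ccnc[cH:4]2)cc(n2nc(-c3ccco3)cc21)C(F)(F)F>>[Rh+2:1]<-1<-2<-3<-4<-5(<-[c]6(C)[c]4([c]1(C)[c]3([c-]62C)C)C)([c:4]1cnccc1-c1cc(n2nc(-c3occc3)cc2[n:3]15)C(F)(F)F)<-[O:2]=C([OH:5])C(C)(C)C` In the drawing Rh1-C4 and H4-O5 form while C4-H4 breaks. What kind of step is that? The change drawn is a metalation of an aromatic carbon by rhodium, with the proton passed to a bound carboxylate. The new bond makes a five-membered ring that runs through Rh1, N3, the two carbons joining the pyridine ring to the fused core, and C4. The neural network potential OrbMol v2 gave the structures and energies. What sits on the metal? At the start Rh1 holds pentamethylcyclopentadienyl and pivalate. Beside them N3 lends its electrons from a six-membered ring fused to a five-membered ring, and that core carries a trifluoromethyl group, a furan ring and the pyridine ring whose C4 holds H4. The carboxylate is attached through O2, with O5 pointing away from the metal, free to take up H4. In the product the pivalic acid stays on the metal through O2, and O5 holds the former H4.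

Now the questions the drawing leaves open. Does C4 touch the metal before the step begins? The drawing omits it, but at the start C4 is in contact with Rh1. What about the carboxylate, does its chelate count here? Opening the carboxylate chelate comes before this step and is not in the barrier. And the charge? The complex is a singly charged cation, taken without a counterion.

Follow the atoms through the three points. How far does the metal reach for C4? At the transition state Rh1-C4 stands at 2.23 Å; it is 2.65 Å at the start and 2.04 Å at the end. What happens to the hydrogen on its way across? C4-H4 is 1.09 Å at the start and 1.32 Å at the transition state, while H4-O5 is 1.34 Å at the saddle and 0.98 Å at the end. Along what line does it travel? The angle C4-H4-O5 is 164° at the saddle. And the atoms around the metal? Rh1-O2 moves from 2.04 Å through 2.09 Å at the saddle point to 2.17 Å. At the transition state the angle O2-Rh1-C4 comes to 101°, and the angle N3-Rh1-C4 runs from 75° in the transition structure to 77° at the end.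

Now for the energies. OrbMol v2 imitates ωB97M-V/def2-TZVPD; a small network trained at this level on similar steps corrected its electronic energies. Zero-point energy is left out of the electronic energies, while a hydrogen moves in this step. The zero is the first minimum, with gas-phase electronic energy. From there the step takes a climb of 6.5 kcal/mol to the saddle point. The barrier is that of a single initial conformer. The step ends 9.6 kcal/mol below its start, which leaves a return barrier of 16.1 kcal/mol.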